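Take the step `FC(F)C[C:4]#[CH:5].C[S:3][OH:7]>>C[S@@:3](/[CH:5]=[CH:4]/CC(F)F)=[O:7]`: C4-H7 and C5-S3 have to form, and O7-H7 has to break. As drawn, from left to right, this step is a syn addition of a sulfenic acid to an alkyne over five centres, giving the vinyl sulfoxide. Partner A is `[CH:5]#[C:4]CC(F)F`, which bears C4 and C5, and partner B is `C[S:3][OH:7]`, which bears S3, O7 and H7.

Now read the structures with me. C4 carries the chain, and C5 is the alkyne end with its own hydrogen. Between C4 and the carbon with the two fluorines stands a methylene group, which puts neither fluorine on a reacting atom. S3 carries a methyl group, and that group stays on S3 in the product. H7 starts on O7 and ends on C4. On the product side, the triple bond between C4 and C5 is drawn double, and S3 is drawn double to O7. You now have four questions. What do the three bonds look like at the saddle point? Does one partner hand electrons to the other? What does it cost to bend the partners into shape? And how high is the climb?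

Start with the geometry. The optimised transition state has 1.50 Å for C4-H7 and 2.32 Å for C5-S3 and 1.13 Å for O7-H7 at the transition state. What are those lengths to be read against? You begin with O7-H7 measuring 0.97 Å at the reactant end of the path. For the new bonds you then find C4-H7 measuring 1.10 Å at the product end of the path and C5-S3 measuring 1.81 Å.

Lengths alone give you no common scale, so turn to bond orders. Charges are IAO charges and bond orders are Wiberg bond orders in the IAO basis, at B3LYP-D3(BJ)/def2-SVP. How far has each bond travelled? C5-S3 has covered 48% of the way to its product bond order at the transition state. For the two bonds at H7, O7-H7 and C4-H7 are about equally far along at the transition state, and along the path O7-H7 and C4-H7 change together. Over all three, the three forming and breaking bonds have made 39% of their change in bond order on average at the transition state. Where does that place the saddle point? The saddle point is early, and the path runs in one stage.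

Which partner gives electrons? Partner B has given up 0.20 e of charge at the transition state, and partner A has taken up 0.20 e of charge at the transition state. Look at the atoms involved. Compare a charge of 0.32 e on S3 at the reactant end of the path with a charge of 0.65 e on S3 at the transition state. Then compare a charge of -0.03 e on C4 at the reactant end of the path with a charge of -0.18 e on C4 at the transition state.

Now for the energies. Unless the sentence names something else, read every energy as electronic energy at ωB97M-V/def2-TZVP on geometries from B3LYP-D3(BJ)/def2-SVP in the gas phase and every barrier as measured from the complex of the two partners. What does the bending cost you? The electronic distortion energy of partner A at B3LYP-D3(BJ)/def2-SVP in the gas phase, 19.8 kcal/mol, is larger than that of partner B, 15.6 kcal/mol. Against those two costs stands an electronic interaction energy of -26.3 kcal/mol between the two distorted partners at the transition state at B3LYP-D3(BJ)/def2-SVP in the gas phase.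

How high is the climb, then? The calculation gives a barrier of 20.9 kcal/mol in electronic energy above the complex of the two partners at ωB97M-V/def2-TZVP//B3LYP-D3(BJ)/def2-SVP in the gas phase. And where does the step end? It ends with a -24.6 kcal/mol reaction energy in electronic energy between the minima at the two ends of the path at ωB97M-V/def2-TZVP//B3LYP-D3(BJ)/def2-SVP in the gas phase.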